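`O=[C:4]=[CH:7]Br.C[Si](C)(C)CC[CH:3]=[O:9]>>C[Si](C)(C)CC[C@H:3]1[C@@H:7](Br)[C:4](=O)[O:9]1`

`O=[C:4]=[CH:7]F.C[Si](C)(C)CC[CH:3]=[O:9]>>C[Si](C)(C)CC[C@@H:3]1[C@H:7](F)[C:4](=O)[O:9]1`

One class holds both reactions shown: taken from left to right as drawn, either one is a [2+2] cycloaddition of a ketene with a carbonyl compound to a beta-lactone.

Both reactions use the same aldehyde, `C[Si](C)(C)CC[CH:3]=[O:9]`, in which C3 carries O9 as its carbonyl oxygen and a two-carbon chain ending in a trimethylsilyl group. The partner on the left-hand side is a ketene in both cases, with C4 as its central carbon, double-bonded to its own oxygen and to C7. For the bromo member that ketene is `O=[C:4]=[CH:7]Br`, for the fluoro member `O=[C:4]=[CH:7]F`. The right-hand side of each reaction is one molecule, a beta-lactone with a four-membered ring. In that ring C3 is joined to C7, C7 to C4, C4 to O9 and O9 back to C3. The right-hand side has two bonds that the left-hand side lacks: C7-C3 forms, and C4-O9 forms. C7-C4 drops to a single bond, and C3-O9 drops to a single bond. The one group that changes is the halogen on C7: a bromine atom in the bromo member, a fluorine atom in the fluoro member. On the left-hand side it sits on the end carbon of the ketene, an atom whose bonds change. On the right-hand side it is still on C7, now a ring carbon, one bond from C3 and one bond from C4.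

Right-hand side less left-hand side, taken between the separate, relaxed molecules of the two sides: that is either member's reaction energy; lower means further towards the negative; at 1.0 kcal/mol or less apart, two reaction energies are too close to call; the structures of reactants and products were optimised once, at B3LYP-D3(BJ)/def2-SVP, and both levels use them; neither the kind of energy nor the medium changes: each number is an electronic reaction energy in the gas phase.

The bromo member's reaction energy at M06-2X/def2-TZVP amounts to -36.7 kcal/mol, the fluoro member's to -45.3 kcal/mol: a difference of 8.6 kcal/mol, and the fluoro member lies lower.

At ωB97M-V/def2-TZVP the bromo member shows a reaction energy of -38.3 kcal/mol, the fluoro member one of -46.7 kcal/mol; the fluoro member's reaction energy is the lower of the two, by 8.4 kcal/mol.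

On paper, the fluoro member's reaction forwards and the bromo member's backwards add up to an exchange, whose energy is the fluoro member's reaction energy less the bromo member's.

From M06-2X/def2-TZVP to ωB97M-V/def2-TZVP, -1.6 kcal/mol is the shift of the bromo member's reaction energy and -1.4 kcal/mol that of the fluoro member's; with its sign, the difference is -8.6 kcal/mol before and -8.4 kcal/mol after the change, 0.2 kcal/mol apart.

For 461 pairs from 357 reactions of the class, a reaction energy shifts by 1.6 kcal/mol in the median, a difference by 0.3 kcal/mol (sizes only); eight in ten differences change by 0.5 kcal/mol at most; for the 388 pairs that can be ranked at M06-2X/def2-TZVP, the ranking at ωB97M-V/def2-TZVP is the same in 384, reversed in none and too close to call in 4; this pair is part of that count.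

Given a further pair from this class, take the difference as it stands at M06-2X/def2-TZVP and use that value at ωB97M-V/def2-TZVP: eight pairs out of ten stay within 0.5 kcal/mol; the lower member stays the lower in 384 of 388 pairs that can be ranked; for a single reaction energy the median shift is 1.6 kcal/mol, two times the difference's 0.3 kcal/mol or more; the counts compare one setting with the other and give no verdict on either level.

For this pair the rule is off by 0.2 kcal/mol, a miss within the 0.5 kcal/mol that covers eight pairs in ten; the fluoro member stays the lower member, at M06-2X/def2-TZVP and at ωB97M-V/def2-TZVP.

How often such an estimate holds was counted on some computed cases of the class; for further cases it may hold less often.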